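`CC(C)/[CH:5]=[S+:7]/[O-:8].C[Si](C)(C)[C:1]#[CH:2]>>CC(C)[C@H:5]1[S:7][O:8][CH:2]=[C:1]1[Si](C)(C)C`

`CC(C)/[CH:5]=[S+:7]/[O-:8].Fc1c(F)c(F)c([C:1]#[CH:2])c(F)c1F>>CC(C)[C@H:5]1[S:7][O:8][CH:2]=[C:1]1c1c(F)c(F)c(F)c(F)c1F`

One class holds both reactions shown: taken from left to right as drawn, either one is a 1,3-dipolar cycloaddition of a sulfine (a thiocarbonyl oxide) to an alkyne.

One group separates the two drawings: the trimethylsilyl member has a trimethylsilyl group on C1, and the pentafluorophenyl member has a pentafluorophenyl group there. On the left-hand side of each reaction stand two separate molecules. One is the same sulfine in both members, with C5 doubly bonded to S7, S7 singly bonded to O8, a positive formal charge on S7, a negative formal charge on O8, and an isopropyl group and a hydrogen on C5. The other is a terminal alkyne, with C1 triply bonded to C2 and a hydrogen on C2. On the right-hand side stands one molecule, a five-membered ring that runs C5, S7, O8, C2, C1 and back to C5. Two bonds are new on the right-hand side: C5-C1 forms, joining the sulfine carbon to the alkyne carbon that bears the changed group, and O8-C2 forms, joining the sulfine oxygen to the alkyne carbon that bears hydrogen. C5-S7 drops to a single bond. C1-C2 drops to a double bond, which lies in the ring. The formal charges on S7 and O8 are gone. The changed group stands on C1 on both sides, directly on an atom whose bonds change.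

The four numbers rest on the structures optimised at B3LYP-D3(BJ)/def2-SVP; only the level changes; the reaction energies stay electronic and in the gas phase; reaction energies are ranked with their signs, the more negative being the lower, and not ranked at 1.0 kcal/mol or less apart; one definition serves both members: right-hand side less left-hand side, taken between the separate, relaxed molecules of the two sides.

The trimethylsilyl member's reaction energy at B3LYP-D3(BJ)/def2-SVP amounts to -62.8 kcal/mol, the pentafluorophenyl member's to -68.7 kcal/mol: a difference of 5.9 kcal/mol, and the pentafluorophenyl member lies lower.

The reaction energies at B3LYP-D3(BJ)/def2-TZVP are -42.8 kcal/mol (the trimethylsilyl member) and -47.8 kcal/mol (the pentafluorophenyl member); the pentafluorophenyl member's reaction energy is the lower of the two, by 5.0 kcal/mol.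

The difference, the pentafluorophenyl member's reaction energy less the trimethylsilyl member's, is itself a reaction energy: that of a formal exchange, the pentafluorophenyl member's reaction run forwards and the trimethylsilyl member's run backwards.

The shifts from B3LYP-D3(BJ)/def2-SVP to B3LYP-D3(BJ)/def2-TZVP are +20.0 kcal/mol (the trimethylsilyl member) and +20.9 kcal/mol (the pentafluorophenyl member); the difference between the two changes by 0.9 kcal/mol, from -5.9 kcal/mol to -5.0 kcal/mol.

The count for this class covers 566 pairs built from 461 reactions: the median sizes are 18.9 kcal/mol for the shift of a reaction energy and 0.6 kcal/mol for the change of a difference; in eight pairs out of ten the change stays at 1.3 kcal/mol or less; ranking is possible at B3LYP-D3(BJ)/def2-SVP for 435 pairs: at B3LYP-D3(BJ)/def2-TZVP the ranking comes out the same in 389, opposite in none, too close to call in 46; this pair is part of that count.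

Given a further pair from this class, take the difference as it stands at B3LYP-D3(BJ)/def2-SVP and use that value at B3LYP-D3(BJ)/def2-TZVP: eight pairs out of ten stay within 1.3 kcal/mol; in 389 of the 435 ranked pairs the lower member stays the same; single reaction energies are shifted at least twice as much, 18.9 kcal/mol against 0.6 kcal/mol in the median; agreement between the two settings is counted; the accuracy of either level is a separate matter.

This pair's own difference changes by 0.9 kcal/mol between the two settings, within the rule's 1.3 kcal/mol; and the pentafluorophenyl member keeps the lower reaction energy from B3LYP-D3(BJ)/def2-SVP to B3LYP-D3(BJ)/def2-TZVP.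

How often such an estimate holds was counted on some computed cases of the class; for further cases it may hold less often.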